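`CC[N+:5](=[CH2:2])[O-:4].C[C:3]#[C:7]c1cccnc1`

The forecaster thought at once of the bare methylene end C2 in `CC[N+:5](=[CH2:2])[O-:4].C[C:3]#[C:7]c1cccnc1>>CC[N:5]1[CH2:2][C:3](C)=[C:7](c2cccnc2)[O:4]1`: it saw C2 as the open terminus and mistook it for the nucleophilic one, which in a nitrone is the oxygen.

What do the structures themselves show? As drawn, from left to right, this step is a 1,3-dipolar cycloaddition of a nitrone to an alkyne. Partner A is `[CH2:2]=[N+:5]([O-:4])CC`, which bears C2, O4 and N5, and partner B is `C[C:3]#[C:7]c1cccnc1`, which bears C3 and C7. In the nitrone, C2 is double-bonded to N5, and N5 bears an ethyl group and O4. N5 carries the formal positive charge and O4 the formal negative one. In the alkyne, C3 bears a methyl group and C7 bears a pyridine ring. Two bonds form, C2-C3 and O4-C7, so a five-membered ring closes through N5. C2-N5 drops to a single bond, and C3-C7 drops from a triple to a double bond. The ethyl group, the methyl group and the pyridine ring stay in place as drawn.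

What would set the sequence of the two new bonds? The forecaster reasoned that the pyridine ring would concentrate the empty orbital of the alkyne on the remote carbon C3. It reasoned that C2 should lead the attack on C3 and that O4 should lag in reaching C7. The forecaster argued that the methyl group on C3 would add some cost to the carbon-carbon bond. The forecaster judged that conjugation of the ring with charge developing on C7 should keep the difference between the two bonds moderate. The forecaster expected a carbon-carbon distance at the saddle point somewhat shorter than the carbon-oxygen one.

What would the climb be like? The forecaster reasoned that an alkyne must bend two linear centres, and that this should make its climb harder than that of an alkene. The forecaster expected a central transition state.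

How long are the forming bonds at the saddle point? The optimised structure, with a single imaginary frequency of 387i cm-1, has C2-C3 at 2.11 Å at the transition state. The forecast of 2.20 Å for C2-C3 is 0.09 Å longer than the calculated value and counts as a hit. For the other forming bond the structure has O4-C7 at 2.22 Å. The forecast of 2.38 Å for O4-C7 is 0.16 Å longer than the calculated value. The finished ring offers the comparison, with C2-C3 at 1.51 Å at the product end of the path and O4-C7 at 1.37 Å.

How far have the bonds come by then? The bond orders are of Wiberg's kind, in the IAO basis and the charges are IAO charges, at B3LYP-D3(BJ)/def2-SVP. The saddle point has a C2-C3 bond order of 0.38 at the transition state and an O4-C7 bond order of 0.26. Among the bonds present in the partners, it has a C2-N5 bond order of 1.37, a C3-C7 bond order of 2.36 and an N5-O4 bond order of 1.25. C2-C3 has made 38% of its change in bond order, and O4-C7 has made 26% of its change in bond order. On average the two forming bonds stand at 32% of their change in bond order. The blind forecast that the transition state would be central does not hold: the saddle point is early. Along the path the bonds change in one stage.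

Where do the frontier levels stand, and does charge move between the partners? Partner A has the HOMO of partner A at -6.1 eV at B3LYP-D3(BJ)/def2-SVP and the LUMO of partner A at -0.7 eV at B3LYP-D3(BJ)/def2-SVP. Partner B has the HOMO of partner B at -6.5 eV at B3LYP-D3(BJ)/def2-SVP and the LUMO of partner B at -1.2 eV at B3LYP-D3(BJ)/def2-SVP. The gap from the HOMO of partner A to the LUMO of partner B at B3LYP-D3(BJ)/def2-SVP, 4.9 eV, is smaller than the gap from the HOMO of partner B to the LUMO of partner A at B3LYP-D3(BJ)/def2-SVP, 5.8 eV. Partner A has given up 0.04 e of charge at the transition state, and partner B has taken up 0.04 e of charge at the transition state.

What remains is the energy of the path. Unless something else is named, an energy here is an electronic energy at ωB97M-V/def2-TZVP on geometries from B3LYP-D3(BJ)/def2-SVP in the gas phase and a barrier is counted from the complex of the two partners. Between its two ends the calculation finds a -41.5 kcal/mol reaction energy between the minima at the two ends of the path, in electronic energy at ωB97M-V/def2-TZVP//B3LYP-D3(BJ)/def2-SVP in the gas phase. What do the partners pay to reach the saddle point? The electronic distortion energy of partner A at B3LYP-D3(BJ)/def2-SVP in the gas phase, 12.2 kcal/mol, and that of partner B, 12.1 kcal/mol, are about the same. Set against that stands an electronic interaction energy of -15.4 kcal/mol between the two distorted partners at the transition state at B3LYP-D3(BJ)/def2-SVP in the gas phase. One figure for the climb is a 9.0 kcal/mol barrier above the separated molecules, in electronic energy at B3LYP-D3(BJ)/def2-SVP in the gas phase. The height in question here comes out as a 20.5 kcal/mol barrier above the complex of the two partners, in electronic energy at ωB97M-V/def2-TZVP//B3LYP-D3(BJ)/def2-SVP in the gas phase. The blind forecast of 17.5 kcal/mol for the barrier in electronic energy above the complex of the two partners at ωB97M-V/def2-TZVP//B3LYP-D3(BJ)/def2-SVP in the gas phase lies 3.0 kcal/mol under the calculated value.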